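Notes to self on the cyano shift in `CC(=O)CC#N`. What the forecaster could see: the two drawn structures, the list of changing bonds, the level and the medium. What it could not see: any number of the calculation.

The structures, read plainly. The labelled reaction is `C[C:7](=[O:4])[CH2:9][C:3]#N>>C[C:7]([O:4][C:3]#N)=[CH2:9]`. In the reactant the cyano carbon C3 is bonded to the methylene carbon C9, and C9 is bonded to the carbonyl carbon C7, which bears O4 and a methyl group. In the product `[CH2:9]=[C:7](C)[O:4][C:3]#N` the cyano group is bonded to O4. C3-O4 forms. C9-C3 breaks. C9-C7 rises to a double bond. C7-O4 drops to a single bond. The reacting atoms C3, O4, C7 and C9 make a ring of four atoms at the transition state.

Now the forecast. The forecaster reasoned that a strong carbonyl bond is traded for weaker bonding, so the product should lie above the reactant. From that it inferred that the transition state would look like the product, and it guessed a late one. The forecaster pictured the cyano carbon bridging the two termini, and it thought that C3 would sit somewhat closer to O4 than to C9. Both distances were expected to be stretched beyond ordinary bonds, with the breaking bond guessed as the longer of the two. For the barrier, the forecaster argued that a four-centre shift in a small ring should suffer from poor overlap. It also reasoned that nothing in the gas phase could stabilise the partial charge separation between a cyanide-like group and an enol-like framework, so the barrier should be large.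

Next, the geometry from the calculation. The saddle point shows lengths of 1.50 Å for C3-O4 and 1.88 Å for C9-C3 at the transition state. A word on definitions: bond orders are Wiberg bond orders in the IAO basis and charges are IAO charges, at B3LYP-D3(BJ)/def2-SVP on the data set's geometries. For the two bonds of the shift the calculation gives a bond order of 0.77 for C3-O4 at the transition state and a bond order of 0.51 for C9-C3. For the framework it gives a bond order of 1.31 for C9-C7 and a bond order of 1.32 for C7-O4. As shares of change: C3-O4 has made 66% of its change in bond order, and C9-C3 has made 51% of its change in bond order. As a mean: the two forming and breaking bonds have made 59% of their change in bond order on average. The calculation also gives a synchronicity of 0.87 at the transition state. The charges come out as a charge of 0.21 e on C3 at the transition state, a charge of -0.42 e on C9 and a charge of -0.26 e on O4.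

Then the energies, with the convention noted once: unless something else is named, an energy here is an electronic energy at B3LYP-D3/TZVP in the gas phase, and a barrier is counted from the reactant as the data set optimised it on its own. Bond orders and charges are ours, at B3LYP-D3(BJ)/def2-SVP on the geometries of the RGD1 data set; the energies are that set's own, at B3LYP-D3/TZVP; the set assigned the saddle point to this reaction with a trained classifier, and it reports no path followed from it at a DFT level. The calculation gives a barrier of 86.0 kcal/mol in electronic energy at B3LYP-D3/TZVP in the gas phase (above the reactant as the data set optimised it on its own). Between the two sides it gives a reaction energy in electronic energy at B3LYP-D3/TZVP in the gas phase (between the molecules of the two sides, each as the data set optimised it on its own) that comes to 29.5 kcal/mol. For the way back it gives a reverse barrier in electronic energy at B3LYP-D3/TZVP in the gas phase (above the product as the data set optimised it on its own) that comes to 56.5 kcal/mol.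

Verdicts, item by item. On the forming bond: the blind forecast of 1.95 Å for C3-O4 at the transition state came out 0.45 Å too long. On the breaking bond: the forecast of 2.15 Å for C9-C3 came out 0.27 Å too long. On the position of the saddle point: the blind forecast that the transition state would be late does not hold: this is a central transition state. On the barrier: the blind forecast of 52.0 kcal/mol for the barrier in electronic energy at B3LYP-D3/TZVP in the gas phase (above the reactant as the data set optimised it on its own) came out 34.0 kcal/mol too low.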